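Notes to self on a four-centre addition. The forecaster saw only the drawn structures, the list of changing bonds and the setting of the calculation; it saw no computed energy, length or bond order. The whole step is `C=[CH:4]CC1C=C1.N=[C:6]=[NH:8]>>[H]/N=[C:6](/[NH2:8])[C:4](=C)CC1C=C1`. The reactants are `C=[CH:4]CC1C=C1` and `N=[C:6]=[NH:8]`, and the one product is `[H]/N=[C:6](/[NH2:8])[C:4](=C)CC1C=C1`. Reading the drawings: C4 is a vinylic carbon that carries H4, and C6 is the central carbon of the second reactant, doubly bonded to N8 and to the other nitrogen. C6-C4 forms, N8-H4 forms, and C4-H4 breaks. C6-N8 drops to a single bond. The reacting atoms C4, H4, N8 and C6 make a ring of four atoms at the transition state.

Now the reasoning from the structures alone. The forecaster judged the four-centre arrangement to be electronically unfavourable. It reasoned that C4-H4 is a strong bond with very little acidity, and that nothing on the alkene would help to polarise it. In the forecaster's view the methylene group and the three-membered ring were spectators. The forecaster thought C6 only a moderate electrophile and N8 a moderately basic acceptor, so it expected a very high barrier. The forecaster argued that the alkene pi system could assist by attacking C6, so it expected C6-C4 to be fairly advanced at the transition state. It also assumed that the tight ring would force the two carbons close. The hydrogen was expected to be roughly in flight, with N8-H4 still clearly longer than a finished bond. The forecaster concluded that a well formed carbon-carbon bond beside such a hydrogen should mean a central transition state.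

The RGD1 data set reports no path followed from this saddle point at a DFT level; it assigned the saddle point to this reaction with a trained classifier. The saddle point and the energies are the set's: electronic energies at B3LYP-D3/TZVP in the gas phase, each side as the set optimised it, each molecule on its own. Ours, at B3LYP-D3(BJ)/def2-SVP on the set's geometries, are the bond orders (Wiberg, IAO basis) and the IAO charges.

Geometry comes before the energies in these notes. For the new carbon-carbon bond the optimised saddle point has C6-C4 measuring 1.66 Å at the transition state. On that distance: the forecast of 1.75 Å for C6-C4 is 0.09 Å longer than the calculated value and counts as a hit. The hydrogen's contact to nitrogen is next, with N8-H4 measuring 1.57 Å. The forecast of 1.35 Å for N8-H4 is 0.22 Å shorter than the calculated value. The bond that breaks shows C4-H4 measuring 1.26 Å.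

The bond orders describe the same picture. In shares of change, C6-C4 has made 73% of its change in bond order, and N8-H4 has made 27% of its change in bond order. For the breaking bond, C4-H4 has made 48% of its change in bond order. Comparing the two forming bonds directly, the bond order of C6-C4 at the transition state, 0.71, is larger than that of N8-H4, 0.25. The bond between C6 and N8 is worth noting too, with a bond order of 1.46 for C6-N8 at the transition state. Averaged, the three forming and breaking bonds have made 49% of their change in bond order on average. As to the look of the transition state, the blind forecast that the transition state would be central holds: the saddle point is central.

Then the energies. Between the two sides the calculation finds a -20.2 kcal/mol reaction energy. The way back has a reverse barrier of 82.5 kcal/mol above the product. The forward climb comes out as a barrier of 62.3 kcal/mol above the separate reactants. Against this number, the blind forecast of 78.0 kcal/mol for the barrier lies 15.7 kcal/mol over the calculated value.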